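Let us start at the bonds that change, read straight off `C=C[CH:3]=[C:1]=O.C1C[CH:5]=[CH:8]O1>>C=C[C@H:3]1[C:1](=O)[C@@H:5]2CCO[C@H:8]12`. We have a ketene carrying a vinyl group and a five-membered cyclic enol ether. Two bonds form, C3-C8 and C1-C5, and with them a four-membered ring closes, a cyclobutanone fused to the oxygen ring. In the calculation, the reactant end of the path is one complex in which the two partners lie side by side.

Atom by atom, the IAO charge, at B3LYP-D3(BJ)/def2-SVP, in e at the reactant end of the path, then at the transition state, then at the product end: C3 -0.35, -0.30, -0.19; C1 0.43, 0.32, 0.38; C5 -0.23, -0.19, -0.20; C8 0.05, 0.16, 0.09.

C1 is the central carbon of the ketene, the one that carries the oxygen and ends up as the carbonyl carbon of the cyclobutanone; on the way to the transition state C1 has become more negative by 0.11 e: the largest such shift among the labelled atoms. C8 is the alkene carbon of the enol ether that sits directly next to the ring oxygen; on the way to the transition state C8 has become more positive by 0.11 e: the largest such shift among the labelled atoms.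

Once more in the order reactant end of the path, transition state, product end, the bonds that change have these Wiberg orders (IAO basis, at B3LYP-D3(BJ)/def2-SVP): C3-C8 0.00, 0.10, 0.94; C1-C5 0.00, 0.54, 0.95; C3-C1 1.64, 1.44, 0.92; C5-C8 1.83, 1.32, 0.96.

We draw C1-C5 from the ketene carbonyl carbon to the alkene carbon remote from the ring oxygen, and C3-C8 from the vinyl-bearing carbon to the carbon beside that oxygen, and the computed orders say that at the transition state C1-C5, which forms, has gone through 56% of its change in bond order, the most among the bonds that form or break, and C3-C8, which forms, through 10%, the least. Over the bonds that form or break (C3-C8 and C1-C5), and not over those that only change their order, the synchronicity at the transition state comes to 0.30; at 1 all of them would have gone through the same share of their change in bond order. Reactant end of the path, transition state, product end: in that order, the sum of the Wiberg orders of the changing bonds that end at one atom: C1 (C1-C5 and C3-C1): 1.64, 1.98, 1.87, the transition state's the highest of the three; C8 (C3-C8 and C5-C8): 1.83, 1.42, 1.90, the transition state's the lowest of the three.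

For the approach of the ketene to the enol ether the calculation gives a barrier in electronic energy above the separated molecules at ωB97M-V/def2-TZVP//B3LYP-D3(BJ)/def2-SVP in the gas phase that comes to 14.4 kcal/mol.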